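`CC(C)[C:1]#[N+:5][O-:2].C/[CH:9]=[CH:7]/C=O>>CC(C)[C:1]1=[N:5][O:2][C@@H:9](C)[C@@H:7]1C=O`

`CC(C)[C:1]#[N+:5][O-:2].CS/[CH:7]=[CH:9]/C>>CS[C@H:7]1[C:1](C(C)C)=[N:5][O:2][C@@H:9]1C`

The two reactions shown share their class: either one, taken from left to right as drawn, is a 1,3-dipolar cycloaddition of a nitrile oxide to an alkene.

The single change between the two structures lies on C7: the formyl member carries a formyl group there, the methylthio member a methylthio group. On the left-hand side of each reaction stand two molecules. One is the nitrile oxide, with an isopropyl group on C1, the atoms C1, N5 and O2 in a chain, a positive formal charge on N5 and a negative one on O2. The other is the alkene, with the double bond C7-C9, a methyl group on C9 and the varied group on C7, these two groups trans across the double bond. On the right-hand side of each reaction stands one molecule, a five-membered ring of C1, N5, O2, C9 and C7 that bears no formal charges. In both members, C1-C7 and O2-C9 are new bonds. C1-N5, a triple bond on the left-hand side, is a double bond on the right-hand side, and C7-C9 drops to a single bond. No pair of bonded atoms is parted entirely. The formyl group is attached through its carbon atom and the methylthio group through its sulfur atom, each directly on C7 on both sides of the reaction. C7 is an atom whose bonds change, and in the ring it stands between C1 and C9.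

Structures are not part of the comparison: reactants and products are those optimised at B3LYP-D3(BJ)/def2-SVP for both levels; either member's reaction energy is a difference between the separate, relaxed molecules of the two sides: right-hand side less left-hand side; gas phase and electronic energy are common to the four reaction energies; a difference of 1.0 kcal/mol or less is too close to call; above that, the lower reaction energy is the more negative or less positive one.

At B3LYP-D3(BJ)/def2-SVP, -38.7 kcal/mol is computed as the reaction energy of the formyl member, -44.9 kcal/mol as that of the methylthio member, so that the methylthio member lies 6.2 kcal/mol lower.

At ωB97M-V/def2-TZVP the reaction energy of the formyl member is -44.9 kcal/mol and that of the methylthio member -50.4 kcal/mol; the two differ by 5.5 kcal/mol, with the methylthio member the lower.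

Subtracting the formyl member's reaction energy from the methylthio member's gives the energy of a formal exchange: the methylthio member's reaction forwards, the formyl member's backwards.

Between B3LYP-D3(BJ)/def2-SVP and ωB97M-V/def2-TZVP the shifts in reaction energy are -6.2 kcal/mol for the formyl member, -5.5 kcal/mol for the methylthio member; the difference between the two changes by 0.7 kcal/mol, from -6.2 kcal/mol to -5.5 kcal/mol.

From 961 reactions of this class 865 pairs were formed and counted: 0.5 kcal/mol is the median size of a difference's change, 7.1 kcal/mol that of a reaction energy's shift; in eight pairs out of ten the change is 1.1 kcal/mol or less; 624 pairs can be ranked at B3LYP-D3(BJ)/def2-SVP, and at ωB97M-V/def2-TZVP the ranking is unchanged in 542, reversed in none and lost, as too close, in 82; that count includes this pair.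

Given a further pair from this class, the difference at B3LYP-D3(BJ)/def2-SVP is kept as the estimate at ωB97M-V/def2-TZVP, with 1.1 kcal/mol either way covering eight cases out of ten; of the 624 ranked pairs the ranking survives in 542; the 0.5 kcal/mol of a difference compares with 7.1 kcal/mol for a reaction energy on its own: at least double; whether either level is right in itself, these counts do not say.

The rule, applied to this pair, misses by 0.7 kcal/mol, within the 1.1 kcal/mol allowed; at B3LYP-D3(BJ)/def2-SVP as at ωB97M-V/def2-TZVP, the lower reaction energy belongs to the methylthio member.

How often such an estimate holds was counted on some computed cases of the class; for further cases it may hold less often.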